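Which molecules stand on the two sides of the step `C[O:9][C@@:8]1(CC2CC2)[N:6]=[N:7]1>>C[O:9][C:8]CC1CC1.[N:6]#[N:7]`, and which bonds between its labelled atoms are gone on the product side? On C8 of the reactant sit a methoxy group, bound through O9, and a cyclopropylmethyl group, whose methylene carbon is the neighbour of C8; N6 and N7 carry no substituent. As drawn, from left to right, this step is a loss of dinitrogen from a diazirine to a carbene. The left side is one molecule, `C[O:9][C:8]1(CC2CC2)[N:6]=[N:7]1`, with a three-membered ring of one carbon and two nitrogens. C8 is that carbon; its four neighbours are N6, N7, O9 and the methylene carbon, and it bears no hydrogen. The right side is two molecules: the carbene `C[O:9][C:8]CC1CC1` and dinitrogen `[N:6]#[N:7]`. C8-N6 and C8-N7 break, and no new bond joins atoms that were unbonded on the left. C8 in the carbene has two neighbours, O9 and the methylene carbon. N6 and N7 make up dinitrogen, and N6-N7, drawn double in the ring, is drawn triple there.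

The geometries come from B3LYP-D3(BJ)/def2-SVP and stay the same at both levels; each reaction energy is taken between the separate, relaxed molecules of the two sides; electronic energies in the gas phase are used throughout. For this step the calculation gives a reaction energy of 4.5 kcal/mol at B3LYP-D3(BJ)/def2-SVP and of -3.3 kcal/mol at B3LYP-D3(BJ)/def2-TZVP; that is a shift of -7.8 kcal/mol; the reaction energy's sign turns between the two levels. Over 107 counted steps of this class, the same change of level shifts the reaction energy by -7.9 kcal/mol in the median, by -8.5 kcal/mol to -7.2 kcal/mol in eight of ten; among those counted, this step lies inside that span. On a further step of the class, take 7.9 kcal/mol off the value at B3LYP-D3(BJ)/def2-SVP, and the result estimates that step's reaction energy at B3LYP-D3(BJ)/def2-TZVP, usually to within 0.7 kcal/mol (how far that span reaches from its median); the margin is on the shift between the two levels alone, not on how accurate either level is. On this step: 4.5 kcal/mol less 7.9 kcal/mol gives -3.4 kcal/mol, where B3LYP-D3(BJ)/def2-TZVP gives -3.3 kcal/mol, a gap of 0.1 kcal/mol, inside the margin.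

How often such an estimate holds was counted on some computed cases of the class; for further cases it may hold less often.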